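Take the step as drawn: `COC(=O)[c:6]1[n:4][n:2][n:3](-c2ccc(C(C)=O)cc2)[n:8]1>>COC(=O)[C:6]#[N+:8][N-:3]c1ccc(C(C)=O)cc1.[N:4]#[N:2]`. The forecaster pictured the ring before anything else, and it reasoned that losing this five-membered ring should cost a great deal. As drawn, from left to right, this step is a loss of dinitrogen from a 2,5-disubstituted tetrazole to a nitrile imine. The forecaster reasoned that the nitrile imine should be a high-energy product, so the products should lie above the reactant and the climb should be costly. It reasoned that the ester group on C6 should help by spreading charge, and it expected the same help from the acetyl-bearing aryl ring on N3. From these costs and helps the forecaster inferred a figure for the barrier.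

For the breaking bonds, the forecaster reasoned that C6-N4 would be the more polarised of the two and mistook it for the weaker, which in this ring is the nitrogen-nitrogen bond, N3-N2. On that premise it expected C6-N4 to stretch further at the transition state than N3-N2. It reasoned that both would be elongated from their ring values. The forecaster concluded that the transition state would be central, because the fragments should still be unseparated and the dinitrogen bond should still be short of triple.

What must be fixed before any energy means anything? The terms of the count. The level is PBE0-D3(BJ)/def2-TZVP//B3LYP-D3(BJ)/def2-SVP in the gas phase and the energies are given in electronic energy, unless something else is named; a barrier is counted from the reactant at its lowest located minimum. How far apart do the two sides of the step lie? Between them stands a 22.0 kcal/mol reaction energy in electronic energy between the separate, relaxed molecules of the two sides at PBE0-D3(BJ)/def2-TZVP//B3LYP-D3(BJ)/def2-SVP in the gas phase. And the climb itself, how high is it? The calculation arrives at a 41.2 kcal/mol barrier in electronic energy above the reactant at its lowest located minimum at PBE0-D3(BJ)/def2-TZVP//B3LYP-D3(BJ)/def2-SVP in the gas phase; the blind forecast of 41.0 kcal/mol for the barrier in electronic energy above the reactant at its lowest located minimum at PBE0-D3(BJ)/def2-TZVP//B3LYP-D3(BJ)/def2-SVP in the gas phase lies 0.2 kcal/mol under the calculated value and counts as a hit.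

Is that crest a genuine saddle point? The optimised structure has a single imaginary frequency of 425i cm-1. Which bond carries that motion? C6-N4 makes up 95% of the stretching of the two breaking bonds in the imaginary mode, and N3-N2 makes up 5% of the stretching of the two breaking bonds in the imaginary mode.

What, then, do the breaking bonds measure? Each has to be traced from the ring to the crest. For the bond from carbon, the path opens with C6-N4 measuring 1.36 Å at the reactant end of the path and arrives at C6-N4 measuring 1.79 Å at the transition state. The forecast of 2.05 Å for C6-N4 is 0.26 Å longer than the calculated value. On the aryl side of the ring, next comes N3-N2 measuring 1.34 Å at the reactant end of the path, then N3-N2 measuring 2.37 Å at the transition state. The forecast of 1.85 Å for N3-N2 is 0.52 Å shorter than the calculated value. The guess that C6-N4 would stretch further than N3-N2 does not hold.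

A length measures a distance and leaves open what remains of a bond. The charges are IAO charges and the bond orders are of Wiberg's kind, in the IAO basis, at B3LYP-D3(BJ)/def2-SVP. What remains at the crest? The calculation shows a bond order of 0.49 for C6-N4 at the transition state and a bond order of 0.20 for N3-N2. Beside them stand a bond order of 1.80 for C6-N8 and a bond order of 2.64 for N2-N4.

And the atoms that leave as dinitrogen, what do their charges do? N2 carries a charge of -0.10 e on N2 at the reactant end of the path, then a charge of 0.01 e on N2 at the transition state. N4 carries a charge of -0.17 e on N4 at the reactant end of the path, then a charge of 0.02 e on N4 at the transition state.

Does the path pause anywhere on its way? The path runs in two stages through a single transition state, with no minimum between them.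

What remains to be asked is where the transition state stands along that path. C6-N4 has made 63% of its change in bond order at the transition state, and N3-N2 has made 84% of its change in bond order. On average the two breaking bonds stand at 73% of their change in bond order. The blind forecast that the transition state would be central does not hold: the transition state is late. PBE0-D3(BJ)/def2-TZVP puts this step's reaction energy too high: on the same geometries ωB97M-V/def2-TZVP gives +19.0 kcal/mol.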